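What does it do to the barrier of this ring closure if the tert-butyl group on the alkyne is replaced by a 4-pyridyl ring?

Let us begin with what the drawings show. In `CC(C)/[CH:1]=[S+:2]/[O-:6]`, C1 carries an isopropyl group and a hydrogen and is double-bonded to S2, and S2 carries O6; the formal charges are plus on S2 and minus on O6. The alkyne partner is `[CH:4]#[C:3]C(C)(C)C` in the tert-butyl member and `[CH:4]#[C:3]c1ccncc1` in the 4-pyridyl member. In both, C3 carries the group that varies, and C4 at the far end carries a hydrogen. The reaction is `CC(C)/[CH:1]=[S+:2]/[O-:6].CC(C)(C)[C:3]#[CH:4]>>CC(C)[C@H:1]1[S:2][O:6][CH:4]=[C:3]1C(C)(C)C`. Two bonds form, C1-C3 and O6-C4, and the ring of five atoms that closes holds C1, S2, O6, C4 and C3. The varied group stands directly on an atom that gains a bond, and the isopropyl group stands on the atom at the other end of that same bond.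

From these structures the forecaster reasoned that the 4-pyridyl ring would conjugate with the alkyne and lower its empty orbital. It reasoned that C1 should be the nucleophilic end of its partner (probably a mistake, as that end is more likely the oxygen), and that such a partner should match a conjugating, electron-poor alkyne. It expected the tert-butyl group to give no such help. The forecaster also expected that group and the isopropyl group to repel each other across the forming C1-C3 bond. The forecaster concluded that both effects would point the same way and that the 4-pyridyl member would have the lower barrier. It guessed a size for the gap between the two barriers as well.

The level is ωB97M-V/def2-TZVP//B3LYP-D3(BJ)/def2-SVP in the gas phase and the energies are given in electronic energy, unless something else is named; a barrier is counted from the separated molecules. The blind forecast that the 4-pyridyl member would have the lower barrier holds: the barrier in electronic energy above the separated molecules at ωB97M-V/def2-TZVP//B3LYP-D3(BJ)/def2-SVP in the gas phase for the tert-butyl member, 25.9 kcal/mol, is higher than that for the 4-pyridyl member, 19.9 kcal/mol. On the size of the gap, the blind forecast of 5.5 kcal/mol for the gap by which the 4-pyridyl member would lie below the other, both barriers taken in electronic energy above the separated molecules at ωB97M-V/def2-TZVP//B3LYP-D3(BJ)/def2-SVP in the gas phase, came out 0.5 kcal/mol too small, which counts as a hit. In the calculation, the barrier in electronic energy above the separated molecules at ωB97M-V/def2-TZVP//B3LYP-D3(BJ)/def2-SVP in the gas phase of the 4-pyridyl member lies 6.0 kcal/mol below that of the tert-butyl member.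

Where does the step end? For the whole step, the reaction energy in electronic energy between the separate, relaxed molecules of the two sides at ωB97M-V/def2-TZVP//B3LYP-D3(BJ)/def2-SVP in the gas phase for the tert-butyl member, -49.6 kcal/mol, is higher than that for the 4-pyridyl member, -53.6 kcal/mol.

Now look at each transition state, one bond at a time. The charges are IAO charges and the bond orders are of Wiberg's kind, in the IAO basis, at B3LYP-D3(BJ)/def2-SVP. The varied group stands on C3. The bond to ask about then is C1-C3. The share of its change in bond order that C1-C3 has made at the transition state of the 4-pyridyl member, 25%, is smaller than that at the transition state of the tert-butyl member, 31%. The other new bond is O6-C4. The two members are about the same in the share of its change in bond order that O6-C4 has made and the charge on C3, all at the transition state. Within the tert-butyl member, at the transition state of the tert-butyl member, O6-C4 and C1-C3 are about equally far along. As for position on the path, the transition state is early in both members.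

Charge comes next, at the two atoms of that other new bond. The charge on O6 at the transition state of the tert-butyl member, -0.68 e, is more negative than that at the transition state of the 4-pyridyl member, -0.65 e. At the second atom of the pair, the charge on C4 at the transition state of the tert-butyl member, -0.13 e, is more negative than that at the transition state of the 4-pyridyl member, -0.09 e.

Does the charge on C4 go along with the barrier here?

In this pair the lower barrier in electronic energy above the separated molecules at ωB97M-V/def2-TZVP//B3LYP-D3(BJ)/def2-SVP in the gas phase goes with the less negative charge on C4 at the transition state.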